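`C[C@@H:7]1[CH:5]=[C:3](C(F)(F)F)[CH2:8][C:9]1=[O:2]>>C/[CH:7]=[CH:5]/[C:3](C(F)(F)F)=[CH2:8].[C-:9]#[O+:2]`

`C[C@H:7]1[CH:5]=[C:3](c2ccc([N+](=O)[O-])cc2)[CH2:8][C:9]1=[O:2]>>C/[CH:7]=[CH:5]/[C:3](c1ccc([N+](=O)[O-])cc1)=[CH2:8].[C-:9]#[O+:2]`

Each of the two reactions drawn here, read from left to right, is a cheletropic loss of carbon monoxide from a cyclic ketone to a diene.

Apart from the opposite hands drawn at C7, which are arbitrary since both enantiomers of each ketone react alike, the trifluoromethyl member and the 4-nitrophenyl member differ in one thing: the group on C3. In the trifluoromethyl member that group is a carbon carrying three fluorines. In the 4-nitrophenyl member it is a benzene ring joined to C3 through one ring carbon, with a nitro group at the para position. Everything else is shared. Each starting molecule is a five-membered ring of carbons. C9 is the ketone carbon, double-bonded to O2, with C7 and C8 on either side of it. C7 carries a methyl group and one hydrogen, C8 is a methylene, and the ring double bond runs between C5 and C3.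

Two bonds break, C7-C9 and C8-C9, and that takes C9 and O2 out of the ring as one unit. C7-C5 rises to a double bond, C3-C8 rises to a double bond, and C5-C3 drops to a single bond. C9-O2, drawn double in the ketone, is drawn triple in carbon monoxide. C3 holds neither breaking bond; it is next to C8, one end of C8-C9, and both of its ring bonds change. The group stays on C3, an inner carbon of the diene. The products are carbon monoxide and a diene with the methyl group on C7 and a methylene end at C8.

The two barriers have one kind of zero: the reactant at its lowest located minimum; both media are asked on one set of geometries, optimised in the gas phase; all barriers here are electronic energies from one level, B3LYP-D3(BJ)/def2-SVP; gaps of 1.0 kcal/mol or less are left uncalled. In the gas phase, the trifluoromethyl member has a barrier of 51.5 kcal/mol and the 4-nitrophenyl member one of 52.4 kcal/mol: 0.9 kcal/mol apart, and so too close to call. In a conductor-like polarizable continuum model of acetonitrile the barrier is 53.2 kcal/mol for the trifluoromethyl member and 54.8 kcal/mol for the 4-nitrophenyl member; between the two lies a gap of 1.6 kcal/mol, the trifluoromethyl member being the lower. From the gas phase to the conductor-like model of acetonitrile the trifluoromethyl member's barrier moves by +1.7 kcal/mol and the 4-nitrophenyl member's by +2.4 kcal/mol; with its sign, as the 4-nitrophenyl member's barrier less the trifluoromethyl member's, the gap reads +0.9 kcal/mol and then +1.6 kcal/mol: a move of 0.7 kcal/mol. Across 320 counted pairs of 264 reactions in this class, a single barrier moves by a median of 2.0 kcal/mol, the gap of a pair by a median of 0.3 kcal/mol, signs left aside; eight of ten gaps keep within 0.6 kcal/mol; the order that is called in the gas phase, in 131 pairs, stands in the conductor-like model of acetonitrile in 116, is turned round in none and is too close to call in 15; the count holds this pair too. For a further pair of this class, the gap in the gas phase stands for the gap in the conductor-like model of acetonitrile, give or take 0.6 kcal/mol in eight cases of ten; a single barrier is another matter: its median move, 2.0 kcal/mol, is at least twice the gap's, 0.3 kcal/mol; how true the continuum model is lies outside these numbers. For this pair the gap's move is 0.7 kcal/mol: beyond the 0.6 kcal/mol of eight in ten; too close to call in the gas phase, the pair's order is called in the conductor-like model of acetonitrile: the trifluoromethyl member has the lower barrier.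

How often such an estimate holds was counted on some computed cases of the class; for further cases it may hold less often.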